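At the reacting ends of `O=[C:7]=[CH:8]/[CH:4]=[C:2](/c1ccc(F)cc1)[CH:3]=[CH2:9]>>O=[C:7]1[CH2:9][CH:3]=[C:2](c2ccc(F)cc2)[CH:4]=[CH:8]1`, C7 bears the ketene oxygen and C9 bears two hydrogens, and the para-fluorophenyl group sits on C2, inside the chain. The step drawn here, read from left to right, is a six-electron ring closure of a dienylketene to a cyclohexa-2,4-dienone.

On the left stands `[CH2:9]=[CH:3]/[C:2](=[CH:4]\[CH:8]=[C:7]=O)c1ccc(F)cc1`, an open chain. C7 is double-bonded to C8, which carries one hydrogen, and a single bond joins C8 to C4. C4 carries one hydrogen and a double bond to C2, and a single bond joins C2 to C3. C3 carries one hydrogen and a double bond to C9, the methylene end of a vinyl group.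

On the right stands `O=[C:7]1[CH:8]=[CH:4][C:2](c2ccc(F)cc2)=[CH:3][CH2:9]1`, a six-membered ring ketone with the fluorophenyl group on the ring. The one new bond is C7-C9, and it closes the ring between the ketene carbon and the methylene end. No link between atoms breaks. C7-C8 drops to a single bond, and so do C4-C2 and C3-C9. C8-C4 rises to a double bond, and C2-C3 rises to a double bond. C7 ends as a carbonyl carbon between C8 and the ring methylene C9.

A reaction energy is the difference between the minima at the two ends of the path; one set of geometries, optimised at B3LYP-D3(BJ)/def2-SVP, serves both levels; the energies are electronic, in the gas phase. The reaction energy of this step is -28.4 kcal/mol at B3LYP-D3(BJ)/def2-SVP, -26.1 kcal/mol at B3LYP-D3(BJ)/def2-TZVP; the shift is +2.3 kcal/mol. For this class (67 counted steps), shifts run from +2.2 kcal/mol to +3.1 kcal/mol in eight cases of ten, with a median of +2.7 kcal/mol; this step is among those counted and lies inside that span. For a further step in this class, the class's rule gives that step's reaction energy at B3LYP-D3(BJ)/def2-TZVP as the one at B3LYP-D3(BJ)/def2-SVP plus 2.7 kcal/mol, usually to within 0.5 kcal/mol (how far that span reaches from its median); such a margin covers the move from one level to the other and says nothing of the error left at the second. For this step the rule yields -28.4 kcal/mol plus 2.7 kcal/mol, that is -25.7 kcal/mol; the calculation at B3LYP-D3(BJ)/def2-TZVP has -26.1 kcal/mol, a gap of 0.4 kcal/mol, inside the margin.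

How often such an estimate holds was counted on some computed cases of the class; for further cases it may hold less often.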